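`c1(O)cc(ccc1-c1[n:6][n:2]([c:7]([n:4]1)-[c:11]1[cH:5]cccc1O)-[c:1]1[cH:8]ccc[c:9]1[Cl:10])C(F)(F)F`

Next to the bond N2-C1 we find a hydroxyphenyl ring on the triazole side and a chlorine on the benzene side. Let us draw the whole molecule, a triazole with an aryl ring on each of its carbons and on N2:

`c1(O)cc(ccc1-c1[n:6][n:2]([c:7]([n:4]1)-[c:11]1[cH:5]cccc1O)-[c:1]1[cH:8]ccc[c:9]1[Cl:10])C(F)(F)F`

We put our finger on N2-C1, the bond joining the triazole to the chlorophenyl ring, and we let that ring spin about it. The step is a biaryl-type turn through the plane. Now we label the board. Of the four atoms beside the axis, C7 bears an aryl ring, N6 is bare, C9 bears a chlorine and C8 bears a hydrogen The ring on the far carbon, with its hydroxyl and trifluoromethyl groups, sits across the triazole from this axis, and we leave it aside. Geometries and energies rest on a neural network potential, OrbMol v2.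

Before we read any values, we write our questions on the board. Which edge of the chlorophenyl ring slips past which neighbour? How far do the ring planes come together at the top? Which atoms come nearest on each edge? Does the hydroxyphenyl ring hold still meanwhile? What is the barrier, and does either end sit lower?

We follow the turn from the start onward. At the transition state the angle between the two ring planes comes to 10°; it is about 70° at the start and about 75° at the end. At the transition state C7 faces C8 and N6 faces C9. The torsion angle C7-N2-C1-C9 is -166° at the saddle. Now we look at the edges of the passing rings. C5 is the ring carbon beside C11 that carries a hydrogen, and H8 sits on C8. Where C7 passes C8, the nearest approach is C5···H8 at 2.26 Å. On the edge where N6 faces C9, the closest contact at the transition state is N6···Cl10 at 2.85 Å. We check the angle at the foot of the axis, where the chlorophenyl ring leaves the triazole. The angle N2-C1-C8 keeps the value 119° from start to end. The hydroxyphenyl ring has its hydroxyl on one neighbour of C11 and C5 on the other. C7-C11 turns as well on the way. The potential approximates ωB97M-V/def2-TZVPD.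

With that in mind we turn to the energies. Values are gas-phase electronic energy, counted from the first minimum. Climbing along the path, we reach a saddle point 15.6 kcal/mol above the start. The path started from a single starting conformer. We then walk down the far side to the end minimum and compare the bottoms. End minus start is 0.5 kcal/mol, too little to call one the lower. Only this passage was computed, not the one that brings C7 past C9.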